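In `[CH2:1]=[C:6](OC)[O:3][CH2:9][C:4](=[CH2:5])c1ccc(C#N)cc1` the carbon C6 carries a methoxy group and O3, and it is double-bonded to the methylene end C1. O3 leads on to the methylene carbon C9, and C9 is joined to C4. C4 bears an aryl ring with a cyano group at the para position, and it is double-bonded to the methylene end C5. The step under review is `CO[C:6](=[CH2:1])[O:3][CH2:9][C:4](c1ccc(C#N)cc1)=[CH2:5]>>CO[C:6]([CH2:1][CH2:5][C:4](c1ccc(C#N)cc1)=[CH2:9])=[O:3]`. The step drawn here, read from left to right, is a Claisen-type [3,3]-sigmatropic rearrangement of an allyl vinyl or allyl aryl ether, sulfide or amine. As drawn, C1-C5 forms and O3-C9 breaks. C6-O3 rises to a double bond, as does C9-C4, while C1-C6 and C4-C5 each drop to a single bond. In `[CH2:9]=[C:4]([CH2:5][CH2:1][C:6](=[O:3])OC)c1ccc(C#N)cc1` the carbon C6 belongs to an ester group and C4 keeps its aryl ring. The transition state on this path is a boat: the ring of six atoms in which the bonds form and break lies roughly as in the boat form of cyclohexane.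

From these structures the forecaster expected a single concerted event with no intermediate. It reasoned that the methoxy group on C6 would make C1 nucleophilic and would encourage early bond formation at C1-C5. It argued that the aryl group on C4 would make C5 a reasonable acceptor. The forecaster thought that the carbon-oxygen bond could lag slightly as O3 entered the ester carbonyl. The forecaster concluded that C1-C5 would change before O3-C9. It judged that the two changes would stand close enough for a central transition state. The forecaster reasoned that the alkoxy substitution and the stable ester product would lower the barrier, while the boat shape and the aryl group on C4 would push it back up.

Unless something else is named, barriers are counted from the minimum at the reactant end of the path and given in electronic energy, in the gas phase, at B3LYP-D3(BJ)/def2-SVP. By bond order is meant the Wiberg bond order in the IAO basis, by charge the IAO charge.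

The bonds to watch along the path are C1-C5 and O3-C9. The point at 25% of the stretch of the path in which the bonds change has an electronic energy at B3LYP-D3(BJ)/def2-SVP in the gas phase of 15.9 kcal/mol above the minimum at the reactant end of the path, with 2.50 Å for C1-C5 (bond order 0.14), 1.53 Å for O3-C9 (0.82).

Where does the transition state lie? The transition state lies at 44% of the stretch of the path in which the bonds change. As for the character of the saddle point, the blind forecast that the transition state would be central does not hold: early or late is judged here by the bond orders: on average the two forming and breaking bonds have come 38% of their way at the transition state (early under 40%, late over 60%), which makes it early; the place on the way, in per cent of the stretch, is a second measure.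

The climb to the saddle point comes out as a barrier that comes to 26.4 kcal/mol in electronic energy above the minimum at the reactant end of the path at ωB97M-V/def2-TZVP//B3LYP-D3(BJ)/def2-SVP in the gas phase. Set beside it is a barrier that comes to 20.5 kcal/mol in electronic energy above the minimum at the reactant end of the path at B3LYP-D3(BJ)/def2-SVP in the gas phase. The blind forecast of 28.0 kcal/mol for the barrier in electronic energy above the minimum at the reactant end of the path at B3LYP-D3(BJ)/def2-SVP in the gas phase lies 7.5 kcal/mol over the calculated value.

Do C1-C5 and O3-C9 change together or one after the other? C1-C5 has made half of its change by 52% of the stretch of the path in which the bonds change, and O3-C9 has made half of its change by 50% of that stretch. O3-C9 and C1-C5 are about equally far along at the transition state. The blind forecast that C1-C5 would change before O3-C9 along the path stays open: the calculation does not settle it. The forecast that the path would run in one stage holds: along the path the bonds change in one stage.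

Returning to C1-C5 and O3-C9, the point at 97% of the stretch of the path in which the bonds change has an electronic energy at B3LYP-D3(BJ)/def2-SVP in the gas phase of 15.7 kcal/mol below the minimum at the reactant end of the path, with 1.65 Å for C1-C5 (bond order 0.93), 2.28 Å for O3-C9 (0.06). At 97% of that stretch the path is not yet at its end: the energy there lies 21.4 kcal/mol above the minimum at the product end of the path. The whole step comes with a -37.1 kcal/mol reaction energy in electronic energy between the minima at the two ends of the path at B3LYP-D3(BJ)/def2-SVP in the gas phase.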